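The question asks which bonds change between the labelled atoms in `CC[C:2]#[C:9][CH2:6][O:1][S:5]CC>>CC[C:2](=[C:9]=[CH2:6])[S@@:5](CC)=[O:1]`, and how high the barrier of this step stands. An ethyl group sits on C2, at one end of the carbon-carbon triple bond C2-C9, and another ethyl group sits on S5. At the other end of the triple bond, C9 carries the methylene carbon C6, which is bonded to O1, and O1 is bonded to S5. The reactant `CC[C:2]#[C:9][CH2:6][O:1][S:5]CC` is thus an open chain that runs from one ethyl group through the triple bond, C6, O1 and S5 to the other ethyl group. Neither C2 nor C9 bears a hydrogen, and C6 bears two.

The step drawn here, read from left to right, is a [2,3]-sigmatropic rearrangement of a propargylic sulfenate to an allenyl sulfoxide.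

Five atoms react: C2, C9, C6, O1 and S5. One bond forms and one breaks, and three bonds change their order. C2 and S5 are not bonded in the reactant, and C2-S5 is the new bond. C6-O1 breaks in the same step. C9-C6 rises to a double bond, and O1-S5 rises to a double bond. C2-C9, a triple bond in the reactant, is drawn as a double bond in the product. At the transition state the reacting atoms form a ring of five atoms. Both ethyl groups stay on their atoms, and no bond to hydrogen changes. In the product `[CH2:6]=[C:9]=[C:2](CC)[S@:5](=[O:1])CC`, C2 now bears S5 beside its ethyl group, C6 is a methylene end, and S5 bears O1 and its ethyl group and is drawn with one configuration.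

Barriers from the reactant at its lowest located minimum, in electronic energy, in the gas phase, on geometries optimised at B3LYP-D3(BJ)/def2-SVP. Between B3LYP-D3(BJ)/def2-SVP and B3LYP-D3(BJ)/def2-TZVP this step's barrier moves by -5.8 kcal/mol: from 22.8 kcal/mol to 17.0 kcal/mol. That move has a median of -5.2 kcal/mol in its class (66 steps computed alike) and runs from -6.0 kcal/mol to -4.3 kcal/mol in eight of ten: this step lies inside that span. For a next step of this class computed alike: add the class's median to the barrier at B3LYP-D3(BJ)/def2-SVP and allow for 0.9 kcal/mol: in eight of ten or more of these steps the sum lay that near the barrier at B3LYP-D3(BJ)/def2-TZVP. This step's own sum, 17.6 kcal/mol, misses its barrier at B3LYP-D3(BJ)/def2-TZVP by 0.6 kcal/mol: within the allowance; with nothing added the two barriers lie 5.8 kcal/mol apart; this step is itself among the 66 steps counted.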